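On the small molecule, `Cl[C:4](=[CH2:6])[CH:8]=[O:9]`, a chlorine sits on C4, the carbon between the methylene end C6 and the aldehyde carbon C8, and C8 carries one hydrogen and the double bond to O9. The partner, `C1C[CH:2]=[CH:7]O1`, is a ring of five atoms in which C2 and C7 share the double bond, each with one hydrogen. C7 carries the ring oxygen and C2 carries a ring methylene group. The other ring atoms stay out of the change. The whole step reads `Cl[C:4](=[CH2:6])[CH:8]=[O:9].C1C[CH:2]=[CH:7]O1>>Cl[C:4]1=[CH:8][O:9][C@H:2]2CCO[C@H:7]2[CH2:6]1`.

The step drawn here, read from left to right, is a hetero-Diels-Alder reaction of a heterodiene with an alkene.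

The heterodiene is the four-atom chain C6, C4, C8, O9, and the alkene is the C7-C2 double bond of the ring. The transition state is endo, and at that saddle point the reacting atoms form a ring of six atoms. C6-C7 forms, joining the methylene end to the ring carbon that carries the ring oxygen. O9-C2 forms, joining the aldehyde oxygen to the alkene carbon next to the ring methylene group. C6-C4 drops to a single bond, C8-O9 drops to a single bond, and C7-C2 drops to a single bond. C4-C8 rises to a double bond, so the chlorine on C4 now stands on a new carbon-carbon double bond whose other carbon, C8, carries O9. New in the product is a six-membered ring of C2, C7, C6, C4, C8 and O9, fused to the original five-membered ring along C7-C2. C2 now bears O9, C7 now bears C6, and both are drawn as stereocentres.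

Electronic energies in the gas phase, barriers from the separated molecules; both levels on geometries from B3LYP-D3(BJ)/def2-SVP. This step's barrier is 17.3 kcal/mol at B3LYP-D3(BJ)/def2-SVP and 21.1 kcal/mol at B3LYP-D3(BJ)/def2-TZVP: it moves by +3.8 kcal/mol. Its class, 153 steps computed alike, has a median of +3.8 kcal/mol for that change, with eight of ten from +3.0 kcal/mol to +4.5 kcal/mol: this step lies inside that span. A next step of this class computed alike: its barrier at B3LYP-D3(BJ)/def2-SVP plus the class's median, give or take 0.8 kcal/mol, is what to expect at B3LYP-D3(BJ)/def2-TZVP: it held in eight of ten or more of these steps. For this step too the sum came within the allowance: 21.1 kcal/mol, 0.0 kcal/mol from its barrier at B3LYP-D3(BJ)/def2-TZVP; without the median added the miss is 3.8 kcal/mol; this step is itself among the 153 steps counted.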